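`C/[N+:5]([CH2-:6])=[CH:4]/C#N.C1CC1[CH:9]=[CH2:1]>>C[N:5]1[CH2:6][C@@H:9](C2CC2)[CH2:1][C@H:4]1C#N`

`C/[N+:5]([CH2-:6])=[CH:4]/C#N.O=[N+]([O-])[CH:9]=[CH2:1]>>C[N:5]1[CH2:6][C@H:9]([N+](=O)[O-])[CH2:1][C@@H:4]1C#N`

The two reactions shown share their class: either one, taken from left to right as drawn, is a 1,3-dipolar cycloaddition of an azomethine ylide to an alkene.

The cyclopropyl member carries a cyclopropyl ring on C9 of the alkene; the nitro member carries a nitro group on that same carbon. On the left-hand side of each reaction stand two separate molecules. One is the same in both: the azomethine ylide, with a methyl group and a positive charge on N5, a negative charge on the methylene end C6, and a cyano group on C4, which is joined to N5 by a double bond. The other is the alkene, with C9 double-bonded to the methylene end C1. On the right-hand side stands one molecule, with a five-membered ring that holds one nitrogen. In ring order the atoms are N5, C6, C9, C1, C4. Two bonds form: C4-C1 and C6-C9. No bond breaks. C1-C9 drops to a single bond, the double bond at N5 is a single bond on the right, and both formal charges are gone. The changed group sits directly on C9 on both sides: on the left at the substituted end of the alkene, on the right on a ring carbon between C6 and C1. C9 is itself one end of a new bond.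

One definition serves both members: right-hand side less left-hand side, taken between the separate, relaxed molecules of the two sides; the reaction energies compared come from the single level B3LYP-D3(BJ)/def2-SVP, for the gas phase; the same structures, optimised at B3LYP-D3(BJ)/def2-SVP, are used for both kinds of energy, and the harmonic frequencies come from that level; which member has the lower, that is the more negative, reaction energy is said only for differences above 1.0 kcal/mol; each free energy is that of ideal gases at 1 atm and 298.15 K; both reactions join two molecules into one; the entropy lost with the free motion of two molecules enters only the free energy, with a plus sign.

In electronic energy, -58.3 kcal/mol is computed as the reaction energy of the cyclopropyl member, -59.0 kcal/mol as that of the nitro member; with a difference of 0.7 kcal/mol no lower member is named.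

The reaction energies in free energy are -38.9 kcal/mol (the cyclopropyl member) and -40.2 kcal/mol (the nitro member); the difference comes to 1.3 kcal/mol, and the lower value belongs to the nitro member.

The difference, the nitro member's reaction energy less the cyclopropyl member's, is itself a reaction energy: that of a formal exchange, the nitro member's reaction run forwards and the cyclopropyl member's run backwards.

On going from electronic energy to free energy the reaction energy of the cyclopropyl member shifts by +19.4 kcal/mol, the one of the nitro member by +18.8 kcal/mol; the difference reads -0.7 kcal/mol in electronic energy and -1.3 kcal/mol in free energy and so changes by 0.6 kcal/mol.

Within the class (381 counted pairs from 354 reactions), a reaction energy shifts by 18.6 kcal/mol in the median, a difference by 0.5 kcal/mol (sizes only); eight in ten differences change by 1.0 kcal/mol at most; a lower member can be named in electronic energy in 298 pairs: in free energy the same member is lower in 278, the other in none, and the call is too close in 20; the pairs counted for the class include this pair.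

On a further pair from this class, take the difference in free energy to be its value in electronic energy: within 1.0 kcal/mol of that value eight times out of ten; in 278 of the 298 ranked pairs the lower member stays the same; for a single reaction energy the median shift is 18.6 kcal/mol: at least twice a difference's 0.5 kcal/mol; the counts compare one setting with the other and give no verdict on the harmonic treatment.

Carried over unchanged, this pair's difference would be off by 0.6 kcal/mol, within the 1.0 kcal/mol allowed; the call is too close in electronic energy; in free energy the lower reaction energy belongs to the nitro member.

How often such an estimate holds was counted on some computed cases of the class; for further cases it may hold less often.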